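`C[C:1]#[CH:6].C[S:2][OH:5]>>C/[CH:1]=[CH:6]/[S@:2](C)=[O:5]`

`C[C:1]#[CH:6].C1CC1[S:2][OH:5]>>C/[CH:1]=[CH:6]/[S@:2](C1CC1)=[O:5]`

The two reactions drawn here belong to one class: read from left to right, each is a syn addition of a sulfenic acid to an alkyne over five centres, giving the vinyl sulfoxide.

Both reactions share the same alkyne, propyne, and the same reacting atoms. In propyne, C1 carries a methyl group and is triply bonded to the terminal carbon C6, which bears one hydrogen. The partner in each case is a sulfenic acid, with S2 bonded to O5 and O5 bonded to H5. Two bonds form: C6-S2, joining the terminal carbon to sulfur, and C1-H5, delivering the acid's hydrogen to the inner alkyne carbon. One bond breaks, O5-H5. C1-C6 is drawn triple on the left and double on the right, and S2-O5 single on the left and double on the right. The one group that is changed stands directly on S2, an atom that gains a bond: a methyl group in the methyl member, a cyclopropyl ring in the cyclopropyl member, joined through one ring carbon. The products are the vinyl sulfoxides, in which S2 carries O5, its own group and the alkene carbon C6, with the methyl group on C1 trans to sulfur across C1-C6.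

Electronic energy and the gas phase apply to every barrier here; the energies at both levels rest on the geometries optimised at B3LYP-D3(BJ)/def2-SVP; two barriers that lie 1.0 kcal/mol or less apart count as too close to call; both members' barriers are counted from the separated molecules. At B3LYP/def2-SVP the calculation gives 16.1 kcal/mol for the methyl member and 17.6 kcal/mol for the cyclopropyl member: the two lie 1.5 kcal/mol apart, and the methyl member has the lower barrier. The methyl member's barrier stands at 11.3 kcal/mol and the cyclopropyl member's at 11.8 kcal/mol at B3LYP-D3(BJ)/def2-SVP; the gap, 0.5 kcal/mol, is too close to call. The methyl member's barrier moves by -4.8 kcal/mol from B3LYP/def2-SVP to B3LYP-D3(BJ)/def2-SVP, the cyclopropyl member's by -5.8 kcal/mol: the gap (the cyclopropyl member's barrier less the methyl member's) goes from +1.5 kcal/mol to +0.5 kcal/mol and so moves by 1.0 kcal/mol. Across 274 counted pairs of 197 reactions in this class, a single barrier moves by a median of 6.4 kcal/mol, the gap of a pair by a median of 0.5 kcal/mol, signs left aside; eight of ten gaps stay within 1.0 kcal/mol; counted over the 125 pairs whose gap is called at B3LYP/def2-SVP: the same order at B3LYP-D3(BJ)/def2-SVP in 93, the other order in 1, too close to call in 31; the count takes in this pair too. Should a further pair of this class come up, the gap at B3LYP/def2-SVP carries over to B3LYP-D3(BJ)/def2-SVP as it is, within 1.0 kcal/mol in eight cases of ten; a barrier by itself moves by 6.4 kcal/mol in the median, at least twice as far as a gap (0.5 kcal/mol); none of these numbers says how accurate either level is. This pair's gap moves by 1.0 kcal/mol, within the allowance of 1.0 kcal/mol; the pair's order, called at B3LYP/def2-SVP, comes too close to call at B3LYP-D3(BJ)/def2-SVP.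

How often such an estimate holds was counted on some computed cases of the class; for further cases it may hold less often.

The barriers are better taken from ωB97M-V/def2-TZVP, which on the same geometries gives 16.9 kcal/mol for the methyl member and 19.0 kcal/mol for the cyclopropyl member. By those values the methyl member has the lower barrier.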